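`CC[N-:3]/[N+:5](C)=[N:6]/C.CO[C:7]#[CH:8]`

What does a difluoromethyl group in place of a methoxy group on C7 do to the barrier and the transition state of the ring closure between `CC[N-:3]/[N+:5](C)=[N:6]/C` and a terminal triple bond?

The single change is the group on C7: the methoxy member uses `[CH:8]#[C:7]OC`, the difluoromethyl member uses `[CH:8]#[C:7]C(F)F`, and `CC[N-:3]/[N+:5](C)=[N:6]/C` is the partner in both. The group stands directly on a reacting atom. The new bond N3-C7 forms at that carbon, and the new bond N6-C8 forms at C8, the other end of the triple bond. The product of each member has a ring of five atoms: N3, N5, N6, C8 and C7. As drawn, N6-N5 drops to a single bond, and C8-C7, a triple bond in the reactant, is a double bond in the product.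

Three questions are open. How high is the barrier in each member? How far has each new bond come at the transition state? Where does the step end?

For the energies, the level is ωB97M-V/def2-TZVP//B3LYP-D3(BJ)/def2-SVP in the gas phase and the energies are given in electronic energy, unless something else is named; a barrier is counted from the separated molecules. Between the two members, going from the methoxy member to the difluoromethyl member lowers the barrier in electronic energy above the separated molecules at ωB97M-V/def2-TZVP//B3LYP-D3(BJ)/def2-SVP in the gas phase by 5.3 kcal/mol, from 19.0 kcal/mol to 13.7 kcal/mol.

Now the transition states, for which the bond orders are of Wiberg's kind, in the IAO basis, at B3LYP-D3(BJ)/def2-SVP. The group sits on C7. The bond to ask about next is therefore N3-C7, and then N6-C8 at the neighbouring carbon. At the transition state of the methoxy member, N6-C8 and N3-C7 are about equally far along. Setting the pair side by side, the two members are about the same in the mean share of their change in bond order that the two forming bonds have made, the share of its change in bond order that N6-C8 has made, the share of its change in bond order that N3-C7 has made and the synchronicity, all at the transition state. As for the place of these structures on the path, the transition state is early in both members.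

That leaves the end of the step, the finished ring in each member. The reaction energy in electronic energy between the separate, relaxed molecules of the two sides at ωB97M-V/def2-TZVP//B3LYP-D3(BJ)/def2-SVP in the gas phase for the difluoromethyl member, -59.3 kcal/mol, is higher than that for the methoxy member, -63.3 kcal/mol.

A second comparison of the two barriers stands beside the first: the barrier in electronic energy above the separated molecules at B3LYP-D3(BJ)/def2-SVP in the gas phase for the methoxy member, 13.5 kcal/mol, is higher than that for the difluoromethyl member, 9.3 kcal/mol.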